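Two bonds have to be made in `C[CH:5]=[C:4]=O.C[CH:9]=[C:2]=O>>C[C@H:5]1[C:4](=O)[C@H:9](C)[C:2]1=O`, C5-C2 and C4-C9, and no bond has to break outright, while C5-C4 and C9-C2 each have to give up their double-bond order. As drawn, from left to right, this step is a [2+2] cycloaddition of two ketenes to a cyclobutane-1,3-dione. Both reactants are drawn as `CC=C=O`, and only the labels keep them apart: one is `C[CH:5]=[C:4]=O`, the other `C[CH:9]=[C:2]=O`. In the molecule that holds C5 and C4, C5 bears a methyl group and one hydrogen and is joined by a double bond to C4. C4 bears no hydrogen and no methyl group; its two neighbours are C5 and an oxygen, with a double bond to each. The molecule that holds C9 and C2 repeats this arrangement: C9 bears a methyl group and one hydrogen, and C2 stands between C9 and an oxygen, again with a double bond to each. Neither reactant has a ring, and no atom in the reaction carries a formal charge. Each new bond joins the methyl-bearing carbon of one molecule to the middle carbon of the other: C5-C2 forms between the two molecules, and so does C4-C9. In the same step C5-C4 drops to a single bond, and C9-C2 drops to a single bond. Both carbon-oxygen double bonds remain as drawn, and no atom is lost. New in the product `C[C@H:5]1[C:4](=O)[C@H:9](C)[C:2]1=O` is a four-membered ring of C5, C4, C9 and C2, in which C4 and C2 are ring carbonyl carbons and C5 and C9 each bear a methyl group and a hydrogen. The drawing defines the configuration at C5 and at C9.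

In this class two molecules meet at the saddle point; level, geometries and harmonic frequencies: B3LYP-D3(BJ)/def2-SVP, gas phase; both barriers count from the separated molecules. The energy that vibrations keep at absolute zero, the zero-point energy, differs between starting point and saddle point: that difference is added. 14.5 kcal/mol in electronic energy, 16.1 kcal/mol with zero-point energy: a correction of +1.6 kcal/mol. In the 99 reactions counted for this class the median correction is +1.2 kcal/mol, four in five from +0.7 kcal/mol to +1.7 kcal/mol. Adding 1.2 kcal/mol to the electronic barrier of each of these reactions gave the one with zero-point energy to within 0.5 kcal/mol in at least four cases in five: the margin to keep. This reaction's own sum, 15.7 kcal/mol, misses the computed 16.1 kcal/mol by 0.4 kcal/mol: inside the margin.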